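The groups at the reacting atoms can be read off the step as drawn, `C[C:3](=[O:4])[N:6](c1ccc(C#N)cc1)[SiH3:2]>>C/[C:3]([O:4][SiH3:2])=[N:6]\c1ccc(C#N)cc1`. As drawn, from left to right, this step is a 1,3-shift of a silyl group from nitrogen to oxygen. On the left stands an acetamide whose nitrogen, N6, has three partners: the carbonyl carbon C3, the silicon Si2, and a phenyl ring that bears a cyano group para to N6. Si2 carries three hydrogens besides its bond to N6. C3 carries a methyl group, is bonded to N6 and is double-bonded to O4, and O4 has C3 as its sole partner. The atoms N6, C3 and O4 make up a chain of three, with C3 at its centre and the two heteroatoms at its ends. On the right stands an isomer of the reactant. In this molecule O4 links C3 to Si2, while N6 has two partners, C3 and the phenyl ring. C3 is bonded to the methyl group and to O4, and is double-bonded to N6. Neither molecule carries a formal charge. Si2-O4 is the new bond on the product side, and Si2-N6 is gone as Si2 passes from N6 to O4. N6-C3 rises to a double bond, and C3-O4 drops to a single bond.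

The comparison is of electronic energies in the gas phase; one set of geometries, optimised at B3LYP-D3(BJ)/def2-SVP, serves both levels; a reaction energy is the difference between the reactant and the product, each at its lowest located minimum. This step's reaction energy reads -1.6 kcal/mol at M06-2X/def2-TZVP and -0.2 kcal/mol at ωB97M-V/def2-TZVP; the shift is +1.4 kcal/mol. Among the 198 steps counted for this class, shifts run from +0.5 kcal/mol to +1.4 kcal/mol in eight cases of ten, with a median of +0.9 kcal/mol; among those counted, this step lies at the upper end of that span. For a further step in this class, its reaction energy at M06-2X/def2-TZVP plus 0.9 kcal/mol stands for the one at ωB97M-V/def2-TZVP, usually to within 0.5 kcal/mol, that span's farthest reach from its median; what the margin covers is the shift's spread among the counted steps, not the error of either level. Applied to this step, the rule turns -1.6 kcal/mol into -0.7 kcal/mol (plus 0.9 kcal/mol); the calculation at ωB97M-V/def2-TZVP has -0.2 kcal/mol; the difference, 0.5 kcal/mol, is inside the margin.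

How often such an estimate holds was counted on some computed cases of the class; for further cases it may hold less often.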